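`C[N:1]1[C:5](=[O:4])[C:8](=O)[CH:6]=[C:7]1c1ccccc1Cl`

The forecaster's first thought was that the two ring bonds at the carbonyl carbon C5 would not be equivalent. The step as drawn is `C[N:1]1[C:5](=[O:4])[C:8](=O)[CH:6]=[C:7]1c1ccccc1Cl>>C/[N:1]=[C:7](\c1ccccc1Cl)[CH:6]=[C:8]=O.[C-:5]#[O+:4]`. The step drawn here, read from left to right, is a loss of carbon monoxide from a pyrrole-2,3-dione to an imidoylketene.

The five-membered ring holds N1, C5, C8, C6 and C7. The methyl group stands on N1, the ortho-chlorophenyl group stands on C7, and C5 and C8 each carry a carbonyl oxygen. Both bonds to C5 inside the ring, N1-C5 and C5-C8, break, and C5 departs with O4 as carbon monoxide. In the remaining chain N1-C7 rises to a double bond, C8-C6 rises to a double bond, and C6-C7 drops to a single bond, while in the departing fragment C5-O4 rises to a triple bond.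

The forecaster reasoned that a link between two carbonyl carbons should be weak. The developing ketene at C8 was thought to pull C5-C8 apart. N1-C5 was thought to stay together longer through lone-pair donation from nitrogen into the C5 carbonyl. The forecaster reasoned that nitrogen would let go only as its lone pair turned toward C7. The forecaster expected C5-C8 to be far stretched at the transition state and N1-C5 only moderately stretched. For the height of the barrier, the forecaster assumed a loss of carbon monoxide that ordinary heating would bring about. The forecaster judged the transition state to be central, with one bond largely broken and the other largely intact.

The calculation has to settle how high the climb is, how long the two breaking bonds are at the saddle point, and how far their bond orders have moved. Barriers are counted from the minimum at the reactant end of the path; unless something else is named they are given in electronic energy, in the gas phase, at M06-2X/def2-TZVP//B3LYP-D3(BJ)/def2-SVP. The path has a single stage, and its saddle point has a single imaginary frequency of 213i cm-1. The climb to that saddle point comes out as a 43.1 kcal/mol barrier in electronic energy above the minimum at the reactant end of the path at M06-2X/def2-TZVP//B3LYP-D3(BJ)/def2-SVP in the gas phase. The blind forecast of 37.0 kcal/mol for the barrier in electronic energy above the minimum at the reactant end of the path at M06-2X/def2-TZVP//B3LYP-D3(BJ)/def2-SVP in the gas phase was 6.1 kcal/mol too low. The step as a whole carries a reaction energy in electronic energy between the minima at the two ends of the path at M06-2X/def2-TZVP//B3LYP-D3(BJ)/def2-SVP in the gas phase that comes to 28.3 kcal/mol.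

The geometry comes next, beginning with the bond from nitrogen to the departing carbon. The optimised structures have N1-C5 at 1.39 Å at the reactant end of the path and N1-C5 at 2.08 Å at the transition state. The forecast of 1.72 Å for N1-C5 was 0.36 Å too short. The bond between the two carbonyl carbons goes from C5-C8 at 1.57 Å at the reactant end of the path to C5-C8 at 2.29 Å at the transition state. The forecast of 2.15 Å for C5-C8 was 0.14 Å too short, which counts as a hit.

The electronic structure of the same saddle point needs its own convention: charges are IAO charges and bond orders are Wiberg bond orders in the IAO basis, at B3LYP-D3(BJ)/def2-SVP. The two breaking bonds have a bond order of 0.33 for N1-C5 at the transition state and a bond order of 0.24 for C5-C8. Within the remaining chain the calculation finds a bond order of 1.69 for N1-C7, a bond order of 1.51 for C8-C6 and a bond order of 1.15 for C6-C7. The departing fragment shows a bond order of 2.32 for C5-O4.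

The charges are read atom by atom, each from the reactant to the saddle point. The departing carbon has a charge of 0.37 e on C5 at the reactant end of the path, then a charge of 0.17 e on C5 at the transition state. The ketene carbon has a charge of 0.31 e on C8 at the reactant end of the path, then a charge of 0.44 e on C8 at the transition state. The nitrogen has a charge of -0.16 e on N1 at the reactant end of the path, then a charge of -0.22 e on N1 at the transition state.

The motion across the saddle point involves both breaking bonds. Of the stretching of the two breaking bonds in the imaginary mode, C5-C8 makes up 62%. The two breaking bonds have made 73% of their change in bond order on average at the transition state. The blind forecast that the transition state would be central does not hold: this is a late transition state.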